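A: Which bonds go when this bicyclic lactone gives up carbon dioxide, and what is left behind?

B: On the left of `C[C:7]1=[CH:8][C@H:2]2[C:1](=O)[O:11][C@@H:9]1[C:3](C1CC1)=[CH:6]2>>C[c:7]1[cH:8][cH:2][cH:6][c:3](C2CC2)[cH:9]1.O=[C:1]=[O:11]`, a methyl group sits on C7 and a cyclopropyl group on C3, and these two carbons are both bonded to C9, which carries one hydrogen and the ring oxygen O11.

As drawn, from left to right, this step is a retro-Diels-Alder loss of carbon dioxide from the bicyclic adduct of a 2-pyrone and an alkyne.

The reactant is a bridged bicycle with C2 and C9 as bridgeheads, and C2 also carries one hydrogen. Three bridges of two atoms join them: C8 and C7 with their double bond, C6 and C3 with theirs, and the ester unit of C1 and O11, where C1 bears the carbonyl oxygen and is bonded to C2. The two bonds that break are C2-C1 and C9-O11. No new link between previously unconnected atoms appears on the product side. On the right stand two molecules. One is carbon dioxide, made of C1, O11 and the carbonyl oxygen, and there O11-C1 rises to a double bond. The other is a disubstituted benzene, its ring made of the six carbons C2, C8, C7, C9, C3 and C6, with C9 as the ring carbon between the two substituents.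

Each reaction energy is taken between the separate, relaxed molecules of the two sides; one set of geometries, optimised at B3LYP-D3(BJ)/def2-SVP, serves both levels; all energies are electronic energies in the gas phase.

This step's reaction energy is -44.5 kcal/mol at B3LYP-D3(BJ)/def2-SVP and -40.9 kcal/mol at ωB97M-V/def2-TZVP; that is a shift of +3.6 kcal/mol.

For this class (367 counted steps), the same change of level shifts the reaction energy by +3.6 kcal/mol in the median, by +3.0 kcal/mol to +4.4 kcal/mol in eight of ten; among those counted, this step lies inside that span.

Given a further step of the class, the class's rule gives that step's reaction energy at ωB97M-V/def2-TZVP as the one at B3LYP-D3(BJ)/def2-SVP plus 3.6 kcal/mol; 0.8 kcal/mol is the margin (how far that span reaches from its median); what the margin covers is the shift's spread among the counted steps, not the error of either level.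

Worked on this step, -44.5 kcal/mol plus 3.6 kcal/mol makes -40.9 kcal/mol: the value at ωB97M-V/def2-TZVP, to the tenth.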